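`Fc1cc(F)cc([C@@H:9]2[CH:4]=[C:1](C(F)(F)F)[O:6]2)c1>>Fc1cc(F)cc(/[CH:9]=[CH:4]/[C:1](C(F)(F)F)=[O:6])c1`

`FC(F)(F)[C:1]1=[CH:4][C@@H:9](C2CC2)[O:6]1>>FC(F)(F)[C:1](/[CH:4]=[CH:9]/C1CC1)=[O:6]`

Taken from left to right as drawn, the one reaction is a four-electron ring opening of a 2H-oxete and so is the other.

The single change between the two structures is the group on C9: a 3,5-difluorophenyl ring in the 3,5-difluorophenyl member, a cyclopropyl ring in the cyclopropyl member. On the left-hand side of each reaction stands a closed four-membered ring holding one oxygen and three carbons. Its ring atoms are O6, C1, C4 and C9. C1 carries the trifluoromethyl group and is double-bonded to C4, and C9 carries the changed group and one hydrogen. On the right-hand side of each reaction stands an open chain: a trifluoromethyl ketone with a carbon-carbon double bond next to its carbonyl, and the changed group at the end of that chain. The bond changes are the same for both members. O6-C9 breaks, and the ring is gone. O6-C1 rises to a double bond, the carbonyl of the ketone. C1-C4 drops to a single bond. C4-C9 rises to a double bond, drawn trans, with C1 on one carbon and the changed group on the other. The changed group therefore sits directly on an atom whose bonds change, in both members and on both sides. On the left-hand side it stands on the ring carbon that holds O6. On the right-hand side it stands on the alkene carbon C9, with C4 between C9 and the carbonyl carbon C1.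

Both reaction energies are defined alike: the difference between the reactant and the product, each at its lowest located minimum, with the left-hand side subtracted; gas phase and electronic energy are common to the four reaction energies; two reaction energies within 1.0 kcal/mol of each other are too close to call; otherwise the more negative one is named as the lower; structures are not part of the comparison: reactants and products are those optimised at B3LYP-D3(BJ)/def2-SVP for both levels.

At B3LYP-D3(BJ)/def2-SVP, -32.5 kcal/mol is computed as the reaction energy of the 3,5-difluorophenyl member, -30.8 kcal/mol as that of the cyclopropyl member; the 3,5-difluorophenyl member's reaction energy is the lower of the two, by 1.7 kcal/mol.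

For the reaction energy at B3LYP-D3(BJ)/def2-TZVP the calculation returns -33.3 kcal/mol for the 3,5-difluorophenyl member and -31.8 kcal/mol for the cyclopropyl member; the 3,5-difluorophenyl member's reaction energy is the lower of the two, by 1.5 kcal/mol.

Run the cyclopropyl member's reaction forwards and the 3,5-difluorophenyl member's backwards, on paper: the energy of that exchange is the cyclopropyl member's reaction energy less the 3,5-difluorophenyl member's.

As the level changes, the 3,5-difluorophenyl member's reaction energy shifts by -0.8 kcal/mol, the cyclopropyl member's by -1.0 kcal/mol: the difference goes from +1.7 kcal/mol to +1.5 kcal/mol, a change of 0.2 kcal/mol.

For 368 pairs from 264 reactions of the class, 0.6 kcal/mol is the median size of a difference's change, 0.9 kcal/mol that of a reaction energy's shift; in eight pairs out of ten the change is 1.2 kcal/mol or less; for the 303 pairs that can be ranked at B3LYP-D3(BJ)/def2-SVP, the ranking at B3LYP-D3(BJ)/def2-TZVP is the same in 286, reversed in none and too close to call in 17; that count includes this pair.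

On a further pair from this class, take the difference as it stands at B3LYP-D3(BJ)/def2-SVP and use that value at B3LYP-D3(BJ)/def2-TZVP: eight pairs out of ten stay within 1.2 kcal/mol; the lower member stays the lower in 286 of 303 pairs that can be ranked; single reaction energies are shifted more, but less than twice as much: 0.9 kcal/mol against 0.6 kcal/mol in the median; the counts compare one setting with the other and give no verdict on either level.

For this pair the rule is off by 0.2 kcal/mol, a miss within the 1.2 kcal/mol that covers eight pairs in ten; the 3,5-difluorophenyl member stays the lower member, at B3LYP-D3(BJ)/def2-SVP and at B3LYP-D3(BJ)/def2-TZVP.

How often such an estimate holds was counted on some computed cases of the class; for further cases it may hold less often.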